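How high is the barrier of the step `c12c([nH]cn1)ncnc2SC[C@@H:3]1[C@H]([C@@H](O)[C@H](OC)O1)O.c12ccccc1C(=O)[N:6]([O:8])C2=O>>n1c(c2nc[nH]c2nc1)SC[C:3]1O[C@@H](OC)[C@H](O)[C@@H]1O.[OH:8][N:6]1C(c2ccccc2C1=O)=O`, and how long are C3-H3 and H3-O8 at its transition state?

The forecaster thought that the new radical at C3 would be tertiary and would be stabilised by a lone pair on the adjacent ring oxygen. It reasoned that this would weaken the C3-H3 bond relative to a plain alkane. It judged that C3-H3 would be somewhat stronger than the new H3-O8 bond, because that bond should be only moderately strong, but it mistakenly put this down to the carbonyl groups, which in fact strengthen the bond relative to a plain hydroxylamine. The forecaster concluded that the step should be mildly endergonic.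

The forecaster reasoned that an electrophilic oxygen radical would meet a hydridic carbon-hydrogen bond, and that the transition state would gain some charge-transfer character. It expected the ring to have to flatten slightly as the radical develops. The hydroxyl groups of the ring should also reduce the hydridic character slightly. The forecaster assumed that the partners would be together before the step, so little translational entropy should be lost. It expected the reactive geometry to require giving up some contact between them. Zero-point loss along the stretching mode should lower the barrier, while tightening of the partners should raise the free energy slightly. The forecaster reasoned that a slightly uphill step should have a slightly late transition state, with H3 nearer O8 than C3.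

Read left to right, the step is a hydrogen atom transfer to the phthalimide N-oxyl radical.

A neural network potential named OrbMol v2 produced both energies and geometries. The potential stands in for ωB97M-V with def2-TZVPD. Every electronic energy holds a correction from a small network trained on similar steps at the potential's target DFT level.

Here gas-phase free energy (298 K and 1 atm, Grimme's treatment of low modes) is meant, measured from the complex of both partners.

This step carries a reaction energy of 9.3 kcal/mol from the first minimum to the last, where the products lie together as one complex. The reactants face a 19.1 kcal/mol barrier. The blind guess of 15.0 kcal/mol for the barrier ended up 4.1 kcal/mol too low. The barrier starts from a single conformer and arrangement of the partners, and a lower one is not ruled out.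

In the oxyl partner, the optimised structures have an N6-O8 distance of 1.25 Å in the path's first minimum, N6-O8 measuring 1.32 Å in the transition structure and N6-O8 measuring 1.36 Å at the product end of the path.

On the carbon side, the computation shows C3-H3 at 1.09 Å at the path's start and C3-H3 measuring 1.30 Å at the saddle. The forecast of 1.31 Å for C3-H3 proved 0.01 Å too long.

On the oxygen side, the computed structures have H3-O8 of length 1.25 Å in the transition structure and H3-O8 measuring 0.98 Å at the path's product end. The blind guess of 1.20 Å for H3-O8 in the transition state came out 0.05 Å too short. The drawing leaves out a hydrogen bond from a hydroxyl hydrogen that stays on its atom to a carbonyl oxygen (two bonds from N6), present at all three points. Thermal terms come from the potential without the correction.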